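`COC[C:6](=[CH2:9])[O:4][B:3](C)C.C[CH:5]=[O:2]`

Bonds to track: C9-C5 and B3-O2 to make, O4-B3 to break, on this drawing: `COC[C:6](=[CH2:9])[O:4][B:3](C)C.C[CH:5]=[O:2]>>COC[C:6]([CH2:9][C@H:5](C)[O:2][B:3](C)C)=[O:4]`. As drawn, from left to right, this step is an aldol addition of a boron enolate to an aldehyde over a ring of six in which boron passes from the enolate's oxygen to the aldehyde's.

Left side, two molecules. One is the boron enolate `[CH2:9]=[C:6](COC)[O:4][B:3](C)C`, whose carbon-carbon double bond runs from C6 to the methylene end C9. O4 links C6 to B3, and B3 carries two methyl groups. A methoxymethyl group sits on C6. The other molecule is acetaldehyde, `C[CH:5]=[O:2]`, with its carbonyl between C5 and O2; C5 bears a methyl group and one hydrogen.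

Right side, one molecule: `COC[C:6](=[O:4])[CH2:9][C@H:5](C)[O:2][B:3](C)C`. The new bond C9-C5 joins the two carbon skeletons. O2 now holds boron through the new bond B3-O2, and O4-B3 is lost, which leaves O4 with no boron on it. In the drawing, C6-O4 rises to a double bond, making C6 the carbon of a ketone. C9-C6 drops to a single bond, and O2-C5 drops to a single bond as well. C5 now carries O2, C9, a methyl group and a hydrogen, which makes it a stereocentre, and the product is drawn as one configuration at that carbon.

Both reaction energies are taken between the separate, relaxed molecules of the two sides, the reactant side's energy being taken off the product side's; in this class two molecules become one; a single level serves throughout, B3LYP-D3(BJ)/def2-SVP in the gas phase, for geometries and harmonic frequencies too; the free energies refer to 298.15 K and to ideal gases at 1 atm each; by the entropy term is meant minus the temperature times the step's change of entropy: plus where entropy falls, minus where it rises. This step has an electronic reaction energy of -31.0 kcal/mol; in free energy it stands at -14.5 kcal/mol: a correction of +16.5 kcal/mol. By itself the entropy term is +13.4 kcal/mol: of two molecules' translation and rotation only one molecule's is left in the product; zero-point energy and thermal enthalpy make up the other +3.1 kcal/mol of the correction. Leaving the class aside and counting all 30,148 computed steps in which two molecules become one, none larger than 28 non-hydrogen atoms, the middle one of the corrections is +18.1 kcal/mol; four in five stay between +16.0 kcal/mol and +19.8 kcal/mol; without a class to go by, the rule by the count of molecules gives the estimate: the electronic reaction energy plus 18.1 kcal/mol, with a margin of 2.1 kcal/mol. That count is mostly of cycloadditions, though, and a whole class of any kind can lie outside its margin, often at about 15 kcal/mol. Narrowed to this class (70 counted steps) the median correction is +16.3 kcal/mol and four in five fall between +15.0 kcal/mol and +16.9 kcal/mol; the step told here stands inside that range. The class's own rule puts the reaction energy in free energy of a further step of the class at its electronic reaction energy plus 16.3 kcal/mol, margin 1.3 kcal/mol, the greatest distance from the median inside that range; at least four in five of the counted steps lie within it; both margins are on the correction between the two kinds of energy, neither on the level's own error. For this step the estimate by the count of molecules is -12.9 kcal/mol, the computed value -14.5 kcal/mol: 1.6 kcal/mol away, inside the count's margin of 2.1 kcal/mol. With the class known, -31.0 kcal/mol plus 16.3 kcal/mol comes to -14.7 kcal/mol, which leaves 0.2 kcal/mol to the computed -14.5 kcal/mol, inside the class's margin of 1.3 kcal/mol; the nearer estimate is the class's.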